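`C[C@H]1[C@H]([N+](=O)[O-])[C@@H:5]2[CH:4]=[CH:9][C@H:7]1[C:1](=O)[O:3]2`

Look at two bonds, C7-C1 and C5-O3, in the reaction as drawn: `C[C@H]1[C@H]([N+](=O)[O-])[C@@H:5]2[CH:4]=[CH:9][C@H:7]1[C:1](=O)[O:3]2>>O=[C:1]=[O:3].C[C@H]1[C@H]([N+](=O)[O-])[CH:5]=[CH:4][CH:9]=[CH:7]1`. As drawn, from left to right, this step is a retro-Diels-Alder loss of carbon dioxide from the bicyclic adduct of a 2-pyrone and an alkene.

What do you have on the left? One molecule, a bicyclic lactone. Its six-membered carbon ring holds C5, C4, C9, C7 and two further carbons, one bearing a methyl group and one bearing a nitro group, and these two are bonded to each other. A bridge of two atoms spans the ring: O3 is bonded to C5, C1 is bonded to C7, and C1 and O3 are bonded to each other, with a carbonyl oxygen on C1. What do you have on the right? Two molecules: carbon dioxide, `O=C=O`, and the cyclohexadiene `C[C@@H]1C=CC=C[C@H]1[N+](=O)[O-]`.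

Which bonds are gone? C7-C1 breaks and C5-O3 breaks. Which are new? No bond joins two atoms that were apart on the left; the change lies in bond orders. C4-C5 rises to a double bond, C7-C9 rises to a double bond, and O3-C1 rises to a double bond, while C9-C4 drops to a single bond. And what sits at the reacting atoms? C5 carries one hydrogen and is bonded to the nitro-bearing carbon; C7 carries one hydrogen and is bonded to the methyl-bearing carbon.

The energies are electronic, in the gas phase; by reaction energy is meant the difference between the separate, relaxed molecules of the two sides; one set of geometries, optimised at B3LYP-D3(BJ)/def2-SVP, serves both levels. This step's reaction energy is -3.7 kcal/mol at M06-2X/def2-TZVP and -2.1 kcal/mol at ωB97M-V/def2-TZVP: the reaction energy shifts by +1.6 kcal/mol. Within the class, over 384 counted steps, the shift has a median of +1.8 kcal/mol, eight of ten from +1.4 kcal/mol to +2.4 kcal/mol; among those counted, this step lies inside that span. For a further step of this class, the class's rule gives its reaction energy at ωB97M-V/def2-TZVP as the one at M06-2X/def2-TZVP plus 1.8 kcal/mol, give or take 0.6 kcal/mol (how far the span above reaches from its median); the margin is on the shift between the two levels alone, not on how accurate either level is. Applied to this step, the rule turns -3.7 kcal/mol into -1.9 kcal/mol (plus 1.8 kcal/mol); the calculation at ωB97M-V/def2-TZVP has -2.1 kcal/mol, a gap of 0.2 kcal/mol, inside the margin.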